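I start with what the forecaster could see. It had the two drawn structures, the list of bonds that change, the method and the medium. It had no energy, no length, no bond order from the calculation. I put myself in the same seat.

The reactant is `C/[C:4](=[N:3]\O)[CH2:9][CH:8]=O`. The product is `C[C:4]([N:3](O)[CH:8]=O)=[CH2:9]`. I read the change off the drawings. C8 is the formyl carbon, and it sits on the methylene carbon C9. N3 is the oxime nitrogen, and it carries the hydroxyl group. C8-N3 forms. C9-C8 breaks. C9-C4 rises to a double bond. C4-N3 drops to a single bond. The formyl group moves from carbon to nitrogen, and no fragment leaves. The reacting atoms C4, N3, C8 and C9 form a ring of four atoms at the transition state.

Now the forecast, step by step. The forecaster reasoned that a shift through so tight a ring would be costly. It reasoned that overlap between the forming and the breaking bond should be poor there. The forecaster thought the formyl carbon would help somewhat, since the nitrogen lone pair could engage it like a nucleophile. The hydroxyl group on nitrogen was expected to take a little of that help away. The forecaster concluded that the barrier should lie above those usual for pericyclic steps. The forecaster judged that the two sides would be close in energy, so the transition state should be central. The forecaster pictured two partial bonds of like length, and it expected the breaking one to be a little longer.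

I commit to that and turn to the optimised saddle point. Geometry comes before energy. The new bond is my opening question, and the saddle point has C8-N3 at 1.52 Å at the transition state. On this distance, the forecast of 1.95 Å for C8-N3 came out 0.43 Å too long. Next I look at the bond that has to go. The optimised structure shows C9-C8 at 1.93 Å. The forecast of 2.05 Å for C9-C8 came out 0.12 Å too long, which counts as a hit.

Lengths are one measure. Bond orders are another, and I need a convention for them: by bond order is meant the Wiberg bond order in the IAO basis, by charge the IAO charge, at B3LYP-D3(BJ)/def2-SVP. With that settled, C8-N3 has made 65% of its change in bond order at the transition state. For the other bond, C9-C8 has made 45% of its change in bond order. I also want one figure for the pair, and on average the two forming and breaking bonds stand at 55% of their change in bond order. Where does that put the saddle point along the path? The blind forecast that the transition state would be central holds: the saddle point is central.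

I check the motion at the top as well. The structure has a single imaginary frequency of 445i cm-1. Within that mode, C9-C8 makes up 91% of the stretching of the two forming and breaking bonds in the imaginary mode.

The height is what remains. A word on conventions comes before any energy: the level is ωB97M-V/def2-TZVP//B3LYP-D3(BJ)/def2-SVP in the gas phase and the energies are given in electronic energy, unless something else is named; a barrier is counted from the minimum at the reactant end of the path. The calculation gives a barrier in electronic energy above the minimum at the reactant end of the path at ωB97M-V/def2-TZVP//B3LYP-D3(BJ)/def2-SVP in the gas phase that comes to 47.3 kcal/mol. As for the height, the blind forecast of 42.0 kcal/mol for the barrier in electronic energy above the minimum at the reactant end of the path at ωB97M-V/def2-TZVP//B3LYP-D3(BJ)/def2-SVP in the gas phase came out 5.3 kcal/mol too low.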